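Bonds to track in `N#C[C@@H:9]1[C:6](=O)[CH:5]=[C:3]1c1ccc([N+](=O)[O-])cc1>>N#C/[CH:9]=[C:3](\c1ccc([N+](=O)[O-])cc1)[CH:5]=[C:6]=O`: C6-C9 breaks, and the drawing has no new bond between atoms that were apart. The ring in the reactant has four carbons. C9 carries the cyano group, C3 the nitrophenyl ring, and C6 the carbonyl oxygen. The remaining drawn bonds then shuffle along the carbon chain. C6-C5 rises to a double bond. C3-C9 rises to a double bond. C5-C3 drops to a single bond. In the drawn product, C6 is doubly bonded to both C5 and its oxygen.

As drawn, from left to right, this step is an electrocyclic ring opening of a cyclobutenone to a vinylketene.

One saddle point connects these two structures, and I need to remember that its barrier can be quoted as several correct numbers. How high is it? What does each kind of energy do to it? From which minimum is it counted? Where does the step end, measured from the reactant?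

Convention first: the level is ωB97M-V/def2-TZVP//B3LYP-D3(BJ)/def2-SVP in the gas phase and the energies are given in electronic energy, unless something else is named; a barrier is counted from the reactant at its lowest located minimum.

The reference value for the saddle point is a 21.4 kcal/mol barrier at ωB97M-V/def2-TZVP//B3LYP-D3(BJ)/def2-SVP in the gas phase, in electronic energy, above the reactant at its lowest located minimum. The ladder of energy kinds starts there. Zero-point energy is the vibrational energy that a molecule keeps even in its lowest vibrational state at absolute zero. With that term in, the saddle point sits at a 20.0 kcal/mol barrier at ωB97M-V/def2-TZVP//B3LYP-D3(BJ)/def2-SVP in the gas phase, in electronic energy with zero-point energy, above the reactant at its lowest located minimum. Going from electronic energy to electronic energy with zero-point energy at B3LYP-D3(BJ)/def2-SVP in the gas phase lowers the barrier, counted from the reactant at its lowest located minimum, by 1.4 kcal/mol.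

Enthalpy is the next rung, with a 19.9 kcal/mol barrier at ωB97M-V/def2-TZVP//B3LYP-D3(BJ)/def2-SVP in the gas phase, in enthalpy, above the reactant at its lowest located minimum. Going from electronic energy to enthalpy at B3LYP-D3(BJ)/def2-SVP in the gas phase lowers the barrier, counted from the reactant at its lowest located minimum, by 1.5 kcal/mol.

Free energy comes next, and its entry is a 20.2 kcal/mol barrier at ωB97M-V/def2-TZVP//B3LYP-D3(BJ)/def2-SVP in the gas phase, in free energy (harmonic, 1 atm), above the reactant at its lowest located minimum. Going from electronic energy to free energy (harmonic, 1 atm) at B3LYP-D3(BJ)/def2-SVP in the gas phase lowers the barrier, counted from the reactant at its lowest located minimum, by 1.2 kcal/mol.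

The treatment of the low modes is the next rung, and there the entry is a 20.0 kcal/mol barrier at ωB97M-V/def2-TZVP//B3LYP-D3(BJ)/def2-SVP in the gas phase, in free energy (low modes after Grimme, 1 atm), above the reactant at its lowest located minimum. Going from electronic energy to free energy (low modes after Grimme, 1 atm) at B3LYP-D3(BJ)/def2-SVP in the gas phase lowers the barrier, counted from the reactant at its lowest located minimum, by 1.4 kcal/mol.

The standard state is the last rung. The harmonic entry for it is a 20.2 kcal/mol barrier at ωB97M-V/def2-TZVP//B3LYP-D3(BJ)/def2-SVP in the gas phase, in free energy (harmonic, 1 M), above the reactant at its lowest located minimum. The entry with the Grimme treatment is a 20.0 kcal/mol barrier at ωB97M-V/def2-TZVP//B3LYP-D3(BJ)/def2-SVP in the gas phase, in free energy (low modes after Grimme, 1 M), above the reactant at its lowest located minimum.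

Now the zero of the count. One molecule reacts here, and all the barriers so far share the zero named in the convention. The minimum at the reactant end of the path is a starting point of its own. Counted from there, the climb is a 21.4 kcal/mol barrier at ωB97M-V/def2-TZVP//B3LYP-D3(BJ)/def2-SVP in the gas phase, in electronic energy, above the minimum at the reactant end of the path.

Last question: where the step leads. The step has a reaction energy of -2.8 kcal/mol at ωB97M-V/def2-TZVP//B3LYP-D3(BJ)/def2-SVP in the gas phase, in electronic energy, between the minima at the two ends of the path. It shows a reaction energy of -4.8 kcal/mol at B3LYP-D3(BJ)/def2-SVP in the gas phase, in electronic energy, between the minima at the two ends of the path.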